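Let us put the starting material on the board: `C[N:6]([O:5][CH:1](C)C)[C:3](N)=O`. N6 carries three things: a methyl group, the carbon C3 of the urea unit, and the oxygen O5. O5 in turn holds C1, the central carbon of an isopropyl group. Now the product beside it: `C[N+:6]([O-:5])([C:3](N)=O)[CH:1](C)C`. Here C1 sits on N6 directly, N6 has four substituents and a formal positive charge, and O5 is bonded to N6 alone and bears the formal negative charge. We read the changes off the two drawings. C1-O5 breaks. C1-N6 forms. The link between N6 and O5 stays where it is, so the isopropyl carbon moves from one end of that link to the other, and the reacting atoms C1, O5 and N6 make a ring of three atoms at the transition state.

What does such a shift cost? Before we write an energy down we fix our convention: what follows is electronic energy at ωB97M-V/def2-TZVP on geometries from B3LYP-D3(BJ)/def2-SVP in the gas phase wherever nothing else is named, with each barrier counted from the minimum at the reactant end of the path. For the climb itself, the calculation finds a barrier of 77.6 kcal/mol in electronic energy above the minimum at the reactant end of the path at ωB97M-V/def2-TZVP//B3LYP-D3(BJ)/def2-SVP in the gas phase. And where does the product with its separated formal charges end up? We obtain a reaction energy of 29.3 kcal/mol in electronic energy between the minima at the two ends of the path at ωB97M-V/def2-TZVP//B3LYP-D3(BJ)/def2-SVP in the gas phase. As for the place of the top along the path, the saddle point is late.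

Now we step back and ask what we had in hand before this case was treated. Which relatives do we know, and what binds them?

What makes these reactions one class: C1-N6 forms, C1-O5 breaks, and N6-C3 changes its bond order; one reactant molecule; the RGD1 data set, computed anew at B3LYP-D3(BJ)/def2-SVP. Nothing else is shared by rule. The numbers of the class are counted over the 32 reactions of this class from the RGD1 data set that we have computed anew, each with a path of our own that joins its two ends.

Our anchor from that set is a median barrier of the class of 52.5 kcal/mol in electronic energy above the minimum at the reactant end of the path. Next to it stands a median reaction energy of the class of 21.4 kcal/mol in electronic energy. What does the card then say for our molecule? Set against our own result, the class card's estimate of 52.5 kcal/mol for the barrier in electronic energy above the minimum at the reactant end of the path at ωB97M-V/def2-TZVP//B3LYP-D3(BJ)/def2-SVP in the gas phase, made without this reaction, came out 25.1 kcal/mol too low. How good is the card when it is turned on its own set? That test yields a mean absolute error of 7.2 kcal/mol for the card's own estimate of the barrier in electronic energy (the median of the other members), each member left out in turn. Counted another way, for 28% of the members the left-out estimate lies within two kcal/mol of the calculated barrier.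

The lengths remain. How close are C1 and N6 at the saddle points of the relatives? The card holds a median C1-N6 length of 1.66 Å at the transition states of the class and a 10th-percentile C1-N6 length of 1.55 Å. For the other bond it holds a 10th-percentile C1-O5 length of 1.65 Å. At our own saddle point the optimised structure has 1.96 Å for C1-N6 and 2.05 Å for C1-O5 at the transition state. For the new bond, the class card's estimate of 1.61 Å for C1-N6 at the transition state, made without this reaction, came out 0.35 Å too short. For the old one, the class card's estimate of 1.71 Å for C1-O5 at the transition state, made without this reaction, came out 0.34 Å too short. One question is left: which of the two bonds has come further at the top? A word on the measure: by bond order is meant the Wiberg bond order in the IAO basis, at B3LYP-D3(BJ)/def2-SVP. By that measure, at the transition state, C1-O5 is further along than C1-N6.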